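`[Pd+:1]([c:2]1c(noc1-c1ccc(cc1)C(C)(C)C)COc1c(c(c(cc1)F)C(N)=[O:8])F)(<-[OH:5][B-:7](O)(O)[c:4]1sccc1)<-[P:3](C)(c1ccccc1)C>>[Pd:1]([c:4]1sccc1)([c:2]1c(-c2ccc(C(C)(C)C)cc2)onc1COc1ccc(c(C(=[O:8])N)c1F)F)(<-[OH:5][B:7](O)O)<-[P:3](C)(C)c1ccccc1`

From the tert-butyl group the walk passes through a benzene ring into an isoxazole ring, whose carbon C2 sits on Pd1. A second arm leaves that isoxazole through a methylene and an ether oxygen, reaching a further benzene ring where a fluorine stands on each side of a primary amide; the amide's carbonyl oxygen is O8. The drawing shows a transmetalation from boron to palladium. The phosphine is dimethylphenylphosphine, bound through P3. Both geometries and energies were computed with OrbMol v2 (a neural network potential). The drawing puts a positive charge on Pd1 and a negative one on B7. O5 carries H5 and links Pd1 to B7, which also holds hydroxyl groups and a thiophene ring. At the start C4 is bound to B7 and already reaches the fourth site on Pd1. That thiophene ring is the group in motion: Pd1-C4 forms and C4-B7 breaks. The end drawing keeps O5 on Pd1, now as an oxygen of neutral boric acid.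

How do the atoms round Pd1 sit as the ring crosses? Does H5 reach O8, and what does the crossing cost?

At the saddle point the four atoms on Pd1 pair off, C4 across from P3 and O5 across from C2. Pd1-C4 stands at 2.15 Å in the transition structure, against 2.40 Å in the form it leaves and 2.03 Å in the form it reaches. In the form it leaves C4-B7 is 1.65 Å, at the transition state 1.95 Å. The boron centre follows. At the saddle point B7-O5 measures 1.49 Å; it is 1.57 Å in the form it leaves and 1.38 Å in the form it reaches. In the form it leaves the total of the angles between the oxygens at B7 is 330°, at the transition state 341°, in the form it reaches 360°. The remaining bonds to the metal read as follows. Pd1-O5 is 2.11 Å in the form it leaves and 2.14 Å in the transition structure. Pd1-C2 is 1.98 Å at all three points. Pd1-P3 is 2.25 Å in the form it leaves, 2.28 Å at the saddle and 2.37 Å in the form it reaches. The potential approximates ωB97M-V in def2-TZVPD. The amide arm enters last. In the form it leaves H5···O8 is 5.7 Å, at the transition state 5.4 Å, in the form it reaches 1.8 Å. Gas-phase electronic energy is meant, measured from the starting minimum. The forward passage meets a 6.9 kcal/mol barrier. The path began from one initial conformer. The second minimum sits 14.2 kcal/mol below the first, and the end form faces a return barrier of 21.1 kcal/mol. No further arrangement of the groups round palladium was computed.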